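A: The bonds to settle between labelled atoms in `[OH+]=C([CH:1]=[CH2:7])[C:9](OC(F)(F)F)=[CH2:2]>>OC1=[C:9](OC(F)(F)F)[CH2:2][CH2:7][CH+:1]1` are three: C7-C2 forms, C7-C1 drops to a single bond, and C9-C2 drops to a single bond.
B: Does anything break outright?
A: Nothing breaks outright. The new bond joins the two terminal methylene carbons, C7 and C2, and the two carbon-carbon double bonds at those ends become single bonds.
B: Where do those ends sit in the reactant?
A: Each closes a vinyl arm, and both arms stand on the same carbon, the one bearing the protonated oxygen. One arm is C1 and C7, with a hydrogen on C1. The other is C9 and C2, with the trifluoromethoxy group on C9.
B: What size of ring comes out?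
A: Count the chain: C7, C1, the oxygen-bearing carbon, C9, C2. Joining its ends closes a five-membered ring, as the product `OC1=[C:9](OC(F)(F)F)[CH2:2][CH2:7][CH+:1]1` shows.
B: The reactant as drawn carries its plus sign on oxygen. Where does the product carry it?
A: On C1, a ring carbon with one hydrogen and three bonds. The oxygen is now a neutral hydroxyl group.
B: And the double bonds?
A: The reactant as drawn holds three, two between carbons and one to oxygen. The product holds one, between the hydroxyl carbon and C9.
B: So C9 stays doubly bonded, with a new partner?
A: Yes, and it keeps the trifluoromethoxy group. C2 and C7 end up as two ring methylene groups joined to each other.
B: How high is the pass to that ring?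
A: Energies are electronic, at B3LYP-D3(BJ)/def2-SVP; the barrier is counted from the minimum at the reactant end of the path; each number in a solvent rests on single points at the gas-phase geometries and is set against the gas phase; 0.5 kcal/mol or less counts as about the same.
B: And the figure for this closure?
A: The calculation finds for this closure a barrier of 15.6 kcal/mol in the gas phase.
B: With the conductor-like model, acetonitrile lowers the barrier by 1.1 kcal/mol; toluene lowers it by 0.6 kcal/mol.
A: With SMD, acetonitrile lowers the barrier by 2.2 kcal/mol; toluene lowers it by 1.3 kcal/mol.
B: The two continuum models part most for acetonitrile: SMD gives a barrier 1.1 kcal/mol lower than the conductor-like model.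
A: Charges are IAO charges.
B: As drawn, the labelled atoms are the four carbons of the two vinyl arms, C1 and C7 on one and C9 and C2 on the other; C7-C2 forms between the arm ends, C7-C1 drops to a single bond and C9-C2 drops to a single bond.
A: The labelled atoms bear about as much charge, whatever its sign, at the transition state as at the reactant end of the path. Take 100 steps computed alike whose labelled atoms bear about as much charge, signs aside, at the transition state: acetonitrile in the conductor-like model lowers the barrier in 54 of them, leaves it about the same in 33 and raises it in 13; this step is among the 54 with the lower barrier; in SMD acetonitrile lowers this step's barrier.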